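Reading the drawing first. The starting structure is `[CH2:9]=[CH:4][C@@H:7]([S:3][C:2]#[N:5])c1ccncc1`, and its mirror image is `[CH2:9]=[CH:4][C@H:7]([S:3][C:2]#[N:5])c1ccncc1`. C7 is the stereocentre: it carries a hydrogen, the pyridine ring, the sulfur S3 and the vinyl group made of C4 and C9. S3 links C7 to the cyano group, C2 and N5. C9 is a terminal methylene, and the pyridine nitrogen sits across the ring from the carbon attached to C7.

Drawn with labels, the Z-alkene path is `c1cc([C@@H:7]([CH:4]=[CH2:9])[S:3][C:2]#[N:5])ccn1>>c1cc(/[CH:7]=[CH:4]\[CH2:9][N:5]=[C:2]=[S:3])ccn1` and the E-alkene path is `c1cc([C@H:7]([CH:4]=[CH2:9])[S:3][C:2]#[N:5])ccn1>>c1cc(/[CH:7]=[CH:4]/[CH2:9][N:5]=[C:2]=[S:3])ccn1`. The reactants in these drawings are mirror images, but either enantiomer can take either path. The bond changes are identical on both. N5-C9 forms and S3-C7 breaks. C7-C4 rises to a double bond, C4-C9 drops to a single bond, C2-N5 drops from a triple to a double bond and C2-S3 rises to a double bond. Walking round S3, C2, N5, C9, C4 and C7 gives the ring of six atoms that the reacting atoms form at each transition state. The fork lies in the alkene geometry alone. In the E-alkene the pyridine ring and C9 stand on opposite sides of the C7-C4 double bond; in the Z-alkene they stand on one side.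

From these structures the forecaster reasoned that the pyridine ring on C7 was the one substituent of any size on the reacting ring. The forecaster thought that the thiocyanate part was small and linear. On the E-alkene path the ring would lie roughly in the plane of the forming double bond, pointing away from the other reacting atoms. On the Z-alkene path it would be pushed into the fold, toward C9 and the sulfur. That placement should also disturb the conjugation with the forming C7-C4 double bond. The forecaster argued that the ring nitrogen was remote and would act on both paths alike. The forecaster expected that the E-alkene path would have the lower barrier. The gap should be the usual penalty for placing a flat aryl group in the inner position of a six-membered transition state.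

Energies start here. Unless something else is named, an energy here is an electronic energy at ωB97M-V/def2-TZVP on geometries from B3LYP-D3(BJ)/def2-SVP in the gas phase and a barrier is counted from the reactant at its lowest located minimum. The blind forecast that the E-alkene path would have the lower barrier holds: the barrier in electronic energy above the reactant at its lowest located minimum at ωB97M-V/def2-TZVP//B3LYP-D3(BJ)/def2-SVP in the gas phase on the E-alkene path, 23.1 kcal/mol, is lower than that on the Z-alkene path, 26.3 kcal/mol. On the size of the gap, the blind forecast of 2.5 kcal/mol for the gap by which the E-alkene path would lie below the other, both barriers taken in electronic energy above the reactant at its lowest located minimum at ωB97M-V/def2-TZVP//B3LYP-D3(BJ)/def2-SVP in the gas phase, came out 0.7 kcal/mol too small, which counts as a hit. Putting the two barriers against each other, the barrier in electronic energy above the reactant at its lowest located minimum at ωB97M-V/def2-TZVP//B3LYP-D3(BJ)/def2-SVP in the gas phase of the Z-alkene path lies 3.2 kcal/mol above that of the E-alkene path, and the E-alkene path is favoured over the Z-alkene path, of the paths computed.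

Next, the end points of the two paths: the reaction energy in electronic energy between the reactant and the product, each at its lowest located minimum at ωB97M-V/def2-TZVP//B3LYP-D3(BJ)/def2-SVP in the gas phase on the Z-alkene path, -5.9 kcal/mol, is higher than that on the E-alkene path, -7.4 kcal/mol.

Now the saddle points themselves, with one convention to note: bond orders are Wiberg bond orders in the IAO basis, at B3LYP-D3(BJ)/def2-SVP. Along the reaction coordinate, the transition state is central in both paths. Turning to the bonds on the Z-alkene path, at the Z-alkene transition state, N5-C9 is less advanced than S3-C7. Over on the E-alkene path, at the E-alkene transition state, N5-C9 is less advanced than S3-C7. Setting the two saddle points side by side, the two paths are about the same in the mean share of their change in bond order that the two forming and breaking bonds have made, the share of its change in bond order that N5-C9 has made, the share of its change in bond order that S3-C7 has made and the synchronicity, all at the transition state.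

Finally, the two saddle points once again: the barrier in electronic energy above the reactant at its lowest located minimum at B3LYP-D3(BJ)/def2-SVP in the gas phase on the E-alkene path, 12.7 kcal/mol, is lower than that on the Z-alkene path, 15.6 kcal/mol.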